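In `CC[CH:8]=[C:5]=O.CC(C)C=[C:1]=[O:6]>>CC[C@H:8]1[C:5](=O)[O:6]/[C:1]1=C\C(C)C` the bonds to make are C8-C1 and C5-O6; no bond breaks outright, and C8-C5 and C1-O6 each drop to a single bond. As drawn, from left to right, this step is a [2+2] cycloaddition of two ketenes to a 4-alkylidene beta-lactone (the diketene type).

Take the left-hand molecule, `CC[CH:8]=[C:5]=O`. It is a ketene: C8 carries an ethyl group and one hydrogen and is double-bonded to C5, and C5 is double-bonded in turn to a terminal oxygen that has no label. The other molecule, `CC(C)C=[C:1]=[O:6]`, is a ketene too. Its C1 is the central carbon of the pair of cumulated double bonds, with O6 as the terminal oxygen on one side and, on the other, a carbon bearing one hydrogen and an isopropyl group.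

Note how the atoms pair up. C8, the substituted end of the ethyl ketene, bonds to C1, the central carbon of the isopropyl ketene. C5, the central carbon of the ethyl ketene, bonds to O6, the oxygen of the isopropyl ketene. So each ketene gives up one of its two double bonds: the ethyl ketene its C8-C5 bond, the isopropyl ketene its C1-O6 bond.

New in `CC[C@H:8]1[C:5](=O)[O:6]/[C:1]1=C\C(C)C` is a four-membered ring of C8, C5, O6 and C1. C5 now bears the ring oxygen beside its carbonyl oxygen, C1 bears O6 and C8 and keeps an exocyclic double bond to the carbon with the isopropyl group, and C8 is a stereocentre, drawn with one configuration.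

Counted from the separated molecules: electronic energies, gas phase, geometries from B3LYP-D3(BJ)/def2-SVP throughout. From M06-2X/def2-TZVP to ωB97M-V/def2-TZVP this step's barrier goes from 19.2 kcal/mol to 17.9 kcal/mol: by -1.3 kcal/mol. Over 266 steps of the class, computed alike, that change has a median of -0.9 kcal/mol; its middle eight tenths run from -1.8 kcal/mol to -0.3 kcal/mol: this step lies inside that span. For a next step of this class computed alike: add the class's median to the barrier at M06-2X/def2-TZVP and allow for 0.9 kcal/mol: so near the sum came to the barrier at ωB97M-V/def2-TZVP in eight of ten or more of these steps. This step's own sum, 18.3 kcal/mol, misses its barrier at ωB97M-V/def2-TZVP by 0.4 kcal/mol: within the allowance.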